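What sits around the reacting atoms? In `C[C:7](=[O:1])[C@H:3](c1cccnc1)[SiH3:6]`, C3 carries a silyl group with its silicon Si6, a hydrogen and a pyridine ring, joined through one of the ring's carbons. Next to C3 stands the carbonyl carbon C7, which bears a methyl group and the oxygen O1.

Where does the silicon end up? The whole step is drawn as `C[C:7](=[O:1])[C@H:3](c1cccnc1)[SiH3:6]>>C/[C:7]([O:1][SiH3:6])=[CH:3]\c1cccnc1`. On the right, Si6 is bonded to O1, while C3 keeps its hydrogen and its ring.

Which bonds does the drawing change? Si6-C3 breaks and Si6-O1 forms. C7-O1 drops to a single bond, and C3-C7 rises to a double bond. The step drawn here, read from left to right, is a 1,3-shift of a silyl group from carbon to oxygen.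

Where was the geometry found? The saddle point and the minima on both sides were optimised at B3LYP-D3(BJ)/def2-SVP, in the gas phase. Every other level here is a single point on those geometries.

Two questions are open for this one saddle point. What does going from the geometry's own level to each other level do to the barrier, and how high is the barrier at each of them? For the energies, the level is B3LYP-D3(BJ)/def2-SVP in the gas phase and the energies are given in electronic energy, unless something else is named; a barrier is counted from the reactant at its lowest located minimum.

Start with the shifts. First, set against B3LYP-D3(BJ)/def2-SVP, B3LYP/def2-SVP//B3LYP-D3(BJ)/def2-SVP lowers the barrier, counted from the reactant at its lowest located minimum, by 1.3 kcal/mol, both in electronic energy in the gas phase. Then comes another basis set: set against B3LYP-D3(BJ)/def2-SVP, B3LYP-D3(BJ)/6-31G(d)//B3LYP-D3(BJ)/def2-SVP moves the barrier, counted from the reactant at its lowest located minimum, by 0.5 kcal/mol, which counts as about the same, both in electronic energy in the gas phase. Last, functional and basis set are both new: set against B3LYP-D3(BJ)/def2-SVP, M06-2X/6-311+G(d,p)//B3LYP-D3(BJ)/def2-SVP raises the barrier, counted from the reactant at its lowest located minimum, by 1.1 kcal/mol, both in electronic energy in the gas phase.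

What, then, are the heights themselves? In the calculation, the barrier in electronic energy above the reactant at its lowest located minimum in the gas phase, always with the saddle point and the minima on both sides as optimised at B3LYP-D3(BJ)/def2-SVP, comes to 26.8 kcal/mol at B3LYP-D3(BJ)/def2-SVP, 25.5 kcal/mol at B3LYP/def2-SVP, 26.3 kcal/mol at B3LYP-D3(BJ)/6-31G(d) and 27.9 kcal/mol at M06-2X/6-311+G(d,p).

One question is left: where does the product minimum lie against the reactant minimum? The geometry's own level returns a -8.1 kcal/mol reaction energy at B3LYP-D3(BJ)/def2-SVP in the gas phase, in electronic energy, between the reactant and the product, each at its lowest located minimum. The first single point gives a -10.1 kcal/mol reaction energy at B3LYP/def2-SVP//B3LYP-D3(BJ)/def2-SVP in the gas phase, in electronic energy, between the reactant and the product, each at its lowest located minimum. Next comes a -7.3 kcal/mol reaction energy at B3LYP-D3(BJ)/6-31G(d)//B3LYP-D3(BJ)/def2-SVP in the gas phase, in electronic energy, between the reactant and the product, each at its lowest located minimum. The series closes with a -8.7 kcal/mol reaction energy at M06-2X/6-311+G(d,p)//B3LYP-D3(BJ)/def2-SVP in the gas phase, in electronic energy, between the reactant and the product, each at its lowest located minimum.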